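`C[N+:2](=[CH2:8])[CH2-:1].c1ccc([C:6]#[CH:3])nc1>>C[N:2]1[CH2:8][CH:3]=[C:6](c2ccccn2)[CH2:1]1`

`C=C/[CH:8]=[N+:2](/C)[CH2-:1].c1ccc([C:6]#[CH:3])nc1>>C=C[C@@H:8]1[N:2](C)[CH2:1][C:6](c2ccccn2)=[CH:3]1`

One class holds both reactions shown: taken from left to right as drawn, either one is a 1,3-dipolar cycloaddition of an azomethine ylide to an alkyne.

The same alkyne stands on the left-hand side of the hydrogen member and of the vinyl member: a triple bond C3-C6, with a terminal hydrogen on C3 and, on C6, a pyridine ring attached through the carbon next to the ring nitrogen. Its partner on that side is in each case an azomethine ylide: N2 bears a methyl group and the formal positive charge, C1 is a methylene end with the formal negative charge, and C8 is joined to N2 by a double bond. The right-hand side of each reaction is one neutral molecule, a ring of five atoms running N2, C8, C3, C6, C1. It has two bonds that the left-hand side lacks, C8-C3 and C1-C6. No pair of labelled atoms is parted. C8-N2 drops to a single bond, and C3-C6 drops to a double bond.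

The one group that is changed stands on C8, itself an atom whose bonds change. In the hydrogen member that group is a hydrogen, and C8 carries two hydrogens on each side. In the vinyl member it is a vinyl group, on C8 on both sides; on the right-hand side C8 is a ring atom and a stereocentre, drawn as one configuration.

Both reaction energies are defined alike: the difference between the separate, relaxed molecules of the two sides, with the left-hand side subtracted; lower means further towards the negative; at 1.0 kcal/mol or less apart, two reaction energies are too close to call; the four numbers rest on the structures optimised in the gas phase; the level B3LYP-D3(BJ)/def2-SVP and electronic energy are common to the four reaction energies.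

For the reaction energy in the gas phase the calculation returns -89.9 kcal/mol for the hydrogen member and -81.2 kcal/mol for the vinyl member; the two differ by 8.7 kcal/mol, with the hydrogen member the lower.

In a conductor-like polarizable continuum model of acetonitrile the reaction energy of the hydrogen member is -86.0 kcal/mol and that of the vinyl member -76.4 kcal/mol; the difference comes to 9.6 kcal/mol, and the lower value belongs to the hydrogen member.

Subtracting the hydrogen member's reaction energy from the vinyl member's gives the energy of a formal exchange: the vinyl member's reaction forwards, the hydrogen member's backwards.

As the medium changes, the hydrogen member's reaction energy shifts by +3.9 kcal/mol, the vinyl member's by +4.8 kcal/mol; the difference between the two changes by 0.9 kcal/mol, from +8.7 kcal/mol to +9.6 kcal/mol.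

Within the class (545 counted pairs from 374 reactions), one reaction energy shifts by 4.2 kcal/mol and a pair's difference by 0.8 kcal/mol (median sizes); in eight pairs out of ten the difference changes by 1.5 kcal/mol at most; for the 468 pairs that can be ranked in the gas phase, the ranking in the conductor-like model of acetonitrile is the same in 444, reversed in none and too close to call in 24; this pair is part of that count.

In the case of one more pair from this class, take the difference in the conductor-like model of acetonitrile to be its value in the gas phase: within 1.5 kcal/mol of that value eight times out of ten; in 444 of the 468 ranked pairs the lower member stays the same; the 0.8 kcal/mol of a difference compares with 4.2 kcal/mol for a reaction energy on its own: at least double; whether the continuum model is right in itself, these counts do not say.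

This pair's own difference changes by 0.9 kcal/mol between the two settings, within the rule's 1.5 kcal/mol; the ranking is the same both times: the hydrogen member lies lower in the gas phase and in the conductor-like model of acetonitrile.

How often such an estimate holds was counted on some computed cases of the class; for further cases it may hold less often.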